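`Brc1ccc([C:2](/[CH:1]=[CH:9]\[CH:6]=[CH2:8])=[CH2:5])cc1>>Brc1ccc([C:2]2=[CH:1][CH:9]=[CH:6][CH2:8][CH2:5]2)cc1`

`OC[C:2](/[CH:1]=[CH:9]\[CH:6]=[CH2:8])=[CH2:5]>>OC[C:2]1=[CH:1][CH:9]=[CH:6][CH2:8][CH2:5]1`

The two reactions shown share their class: either one, taken from left to right as drawn, is a 6 pi electrocyclic ring closure.

The single change between the two structures is the group on C2: a 4-bromophenyl group in the 4-bromophenyl member, a hydroxymethyl group in the hydroxymethyl member. The left-hand side of each reaction is an open chain of six carbon atoms, linked C5, C2, C1, C9, C6, C8, with double bonds at C2-C5, C9-C1 and C8-C6 and with the methylene carbons C5 and C8 at its two ends. The right-hand side of each reaction is a six-membered carbon ring with two double bonds. C8-C5 forms and closes that ring, a bond that the left-hand side lacks. C2-C5, C9-C1 and C8-C6 each drop to a single bond; C1-C2 and C6-C9 each rise to a double bond. On the left-hand side the changed group sits directly on C2, one of the atoms whose bonds change. On the right-hand side it stands on that atom still, now a ring carbon bonded to C5, one end of the new bond.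

Two reaction energies within 1.0 kcal/mol of each other are too close to call; otherwise the more negative one is named as the lower; the reaction energies compared are electronic ones, for the gas phase; right-hand side less left-hand side, taken between the reactant and the product, each at its lowest located minimum: that is either member's reaction energy; reactants and products keep the structures optimised at B3LYP-D3(BJ)/def2-SVP, at whichever level their energy is computed. At B3LYP/def2-SVP the reaction energy of the 4-bromophenyl member is -21.7 kcal/mol and that of the hydroxymethyl member -19.3 kcal/mol: the 4-bromophenyl member is lower in reaction energy by 2.4 kcal/mol. For the reaction energy at B3LYP-D3(BJ)/def2-SVP the calculation returns -21.6 kcal/mol for the 4-bromophenyl member and -20.1 kcal/mol for the hydroxymethyl member, so that the 4-bromophenyl member lies 1.5 kcal/mol lower. The hydroxymethyl member's reaction energy less the 4-bromophenyl member's equals the energy of an exchange on paper, in which the hydroxymethyl member's reaction runs forwards and the 4-bromophenyl member's backwards. The 4-bromophenyl member's reaction energy shifts by +0.1 kcal/mol between B3LYP/def2-SVP and B3LYP-D3(BJ)/def2-SVP; the hydroxymethyl member's shifts by -0.8 kcal/mol: the difference goes from +2.4 kcal/mol to +1.5 kcal/mol, a change of 0.9 kcal/mol. The count for this class covers 108 pairs built from 88 reactions: the median shift of a reaction energy is 1.0 kcal/mol in size, the median change of a difference 0.4 kcal/mol; eight in ten differences change by 1.0 kcal/mol or less; for the 78 pairs that can be ranked at B3LYP/def2-SVP, the ranking at B3LYP-D3(BJ)/def2-SVP is the same in 75, reversed in none and too close to call in 3; this pair was itself counted. Looking ahead to the next pair of this class, the difference at B3LYP-D3(BJ)/def2-SVP can be put equal to the one at B3LYP/def2-SVP, a rule that is off by 1.0 kcal/mol or less eight times out of ten; the ranking is kept in 75 of 78 ranked pairs; one reaction energy alone shifts by 1.0 kcal/mol in the median, at least double the 0.4 kcal/mol of a difference; agreement between the two settings is counted; the accuracy of either level is a separate matter. This pair's own difference changes by 0.9 kcal/mol between the two settings, within the rule's 1.0 kcal/mol; at B3LYP/def2-SVP as at B3LYP-D3(BJ)/def2-SVP, the lower reaction energy belongs to the 4-bromophenyl member.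

How often such an estimate holds was counted on some computed cases of the class; for further cases it may hold less often.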